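Which bonds have to be made and broken in `CC(C)[CH:1]([O:2][C:8](C)=O)[NH2:5]>>C[C:8](=O)[NH2:5].CC(C)[CH:1]=[O:2]`, how far does the step's barrier depend on the calculation behind it, and what does that say for a next step of its kind?

Sorted by what happens to the bonds, this step stands with steps that start from one molecule, from two public data sets, recomputed alike, in which likewise a carbon-nitrogen bond forms, a carbon-nitrogen bond breaks, a carbon-oxygen bond breaks and a carbon-oxygen single bond becomes a double bond. The sorting looks at the changing bonds and at which of them share an atom, at nothing beyond in the molecule; the members hold up to 10 non-hydrogen atoms.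

C8-N5 forms, O2-C8 breaks and C1-N5 breaks, and C1-O2 rises to a double bond. The reactant `C[C:8](=O)[O:2][CH:1]([NH2:5])C(C)C` is one molecule built round C1, which bears a hydrogen, an isopropyl group, the amino nitrogen N5 and the oxygen O2. O2 is the alcohol-side oxygen of an acetate ester: it links C1 to C8, and C8 bears a methyl group and a carbonyl oxygen. N5 bears two hydrogens, and in the reactant it stands two bonds from O2 and three from C8, by way of C1. At the saddle point the reacting atoms C1, O2, C8 and N5 form a ring of four atoms. The step ends in the amide `C[C:8]([NH2:5])=O`, in which C8 now bears N5, and the aldehyde `CC(C)[CH:1]=[O:2]`, in which C1 is a carbonyl carbon with O2 as its carbonyl oxygen.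

Barriers from the minimum at the reactant end of the path, in electronic energy, in the gas phase, on geometries optimised at B3LYP-D3(BJ)/def2-SVP. Between B3LYP-D3(BJ)/def2-SVP and ωB97M-V/def2-TZVP this step's barrier moves by +1.4 kcal/mol: from 46.2 kcal/mol to 47.6 kcal/mol. That move has a median of +1.0 kcal/mol in its class (128 steps computed alike) and runs from -1.4 kcal/mol to +4.9 kcal/mol in eight of ten: this step lies inside that span. Here the allowance outweighs the class's median move, +1.0 kcal/mol; take the barrier at B3LYP-D3(BJ)/def2-SVP of a next step computed alike and add the median of its class; the barrier at ωB97M-V/def2-TZVP should lie within 3.9 kcal/mol of that: it held in eight of ten or more of these steps. With nothing added this step's barriers at B3LYP-D3(BJ)/def2-SVP and at ωB97M-V/def2-TZVP lie 1.4 kcal/mol apart; adding the median gives 47.2 kcal/mol and leaves 0.4 kcal/mol: within the allowance. This step belongs to the 128 steps counted.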